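Notes for later, on this ylide and this alkyne. Start with the groups. In `C/[N+:2]([CH2-:5])=[CH:9]\C#N` N2 bears a methyl group and the formal plus charge. Its two other neighbours are different carbons: C5 is a bare methylene end with the formal minus charge, joined to N2 by a single bond, and C9 is double-bonded to N2 and holds one hydrogen and the cyano group. That is a three-atom chain with a carbon at each end and N2 in the middle, an azomethine ylide.

The partner is the alkyne `C[C:3]#[C:6]C(F)(F)F`: C3 bears a methyl group, C6 bears the trifluoromethyl group, and a triple bond joins them.

The product as drawn is `C[N:2]1[CH2:5][C:6](C(F)(F)F)=[C:3](C)[C@H:9]1C#N`. It has a five-membered ring holding one nitrogen and four carbons. Going round it, N2 is joined to C5, C5 to C6, C6 to C3, C3 to C9, and C9 back to N2. So the methylene end C5 lands on the carbon with the trifluoromethyl group, and C9, with its cyano group, lands on the carbon with the methyl group. The ring keeps a double bond between the two former alkyne carbons, and each of them keeps its own substituent. N2 ends as a neutral nitrogen with three single bonds, its methyl group still on it, so both formal charges are gone. C9 keeps its hydrogen and cyano group and now has four different groups around it, so it is a stereocentre, and the product is drawn as one mirror form. Both new carbon-carbon bonds belong to this one step. How high is its barrier?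

Each number in a solvent rests on single points at the gas-phase geometries, in electronic energy at B3LYP-D3(BJ)/def2-SVP, and is set against the gas phase; the barrier is counted from the complex of the two partners; up to 0.5 kcal/mol counts as about the same.

In the calculation the step has a barrier of 5.7 kcal/mol in the gas phase.

In the conductor-like model acetonitrile lowers the barrier by 0.4 kcal/mol and toluene lowers it by 0.3 kcal/mol: both count as about the same as in the gas phase.

In SMD acetonitrile leaves the barrier unchanged to the tenth of a kcal/mol and toluene raises it by 0.2 kcal/mol: both count as about the same as in the gas phase.

The conductor-like model and SMD lie within 0.5 kcal/mol of each other in the barrier, for each solvent.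

Charges are IAO charges.

The labelled atoms are N2, the nitrogen with the methyl group, C5, the methylene end, C9, the carbon bearing the cyano group, C3, the alkyne carbon bearing the methyl group, and C6, the alkyne carbon bearing the trifluoromethyl group; at these atoms C9-C3 and C5-C6 form and C3-C6 drops from a triple to a double bond.

Signs aside, the labelled atoms bear 0.17 e less charge at the transition state than at the reactant end of the path.

In every 100 steps computed alike whose labelled atoms bear over 0.10 e less charge, signs aside, at the transition state, acetonitrile in the conductor-like model lowers the barrier in 31, raises it in 32 and leaves it about the same in 37: this step belongs to the 37 with about the same barrier; in SMD acetonitrile leaves this step's barrier about the same.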